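What comes apart in this bicyclic adduct, and what stands on each side of the step?

Let's start with the groups on and next to the reacting atoms in the drawing, `COC(=O)[C:8]1=[CH:2][C@H:9]2[C@@H](C(=O)C(F)(F)F)C[C@@H:6]1[O:5][C:1]2=O>>COC(=O)[C:8]1=[CH:6]C[C@H](C(=O)C(F)(F)F)[CH:9]=[CH:2]1.O=[C:1]=[O:5]`.

The step drawn here, read from left to right, is a retro-Diels-Alder loss of carbon dioxide from the bicyclic adduct of a 2-pyrone and an alkene.

C8 carries the ester group and is joined by a double bond to C2, which bears one hydrogen. C9 and C6 each bear one hydrogen as well. Beside C9 stands a ring carbon with the trifluoroacetyl group on it, and beside C6 stands a methylene carbon, which links to that same ring carbon. The reactant is built on a six-membered carbon ring of these atoms: C8, C2, C9, the carbon with the trifluoroacetyl group, the methylene carbon and C6. A bridge of two atoms, the carbonyl carbon C1 and the oxygen O5, spans this ring from C9 to C6.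

The product side holds two molecules. One is carbon dioxide, made of C1, O5 and the carbonyl oxygen on C1. The other is a six-membered carbon ring with two carbon-carbon double bonds, the ester group on C8 and the trifluoroacetyl group on the ring carbon beside C9.

The C9-C1 bond breaks, and the C6-O5 bond breaks. The O5-C1 bond rises to a double bond. In the ring, C9-C2 rises to a double bond, C8-C6 rises to a double bond, and C2-C8 drops to a single bond.

One set of geometries, optimised at B3LYP-D3(BJ)/def2-SVP, serves both levels; the energies are electronic, in the gas phase; by reaction energy is meant the difference between the separate, relaxed molecules of the two sides.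

For this step the calculation gives a reaction energy of -8.9 kcal/mol at B3LYP/def2-SVP and of -2.7 kcal/mol at B3LYP-D3(BJ)/def2-SVP: a shift of +6.2 kcal/mol.

For this class (384 counted steps), the median shift is +6.2 kcal/mol, with eight of ten between +5.5 kcal/mol and +7.2 kcal/mol; this step is among those counted and lies inside that span.

Given a further step of the class, the class's rule gives its reaction energy at B3LYP-D3(BJ)/def2-SVP as the one at B3LYP/def2-SVP plus 6.2 kcal/mol, with a margin of 1.0 kcal/mol, as far as that span reaches from the median; the margin tells how well the one level can stand in for the other in this class, not how accurate either is.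

Worked on this step, -8.9 kcal/mol plus 6.2 kcal/mol makes -2.7 kcal/mol: the value at B3LYP-D3(BJ)/def2-SVP, to the tenth.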